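`C/[N:6]=[CH:5]/[CH-:1][N+:8]#[C:2]c1ccccc1`

As drawn, a methyl group sits on N6 and a phenyl group on C2, the two atoms that the reaction joins: `C/[N:6]=[CH:5]/[CH-:1][N+:8]#[C:2]c1ccccc1>>C[n:6]1[cH:5][cH:1][n:8][c:2]1-c1ccccc1`. The step drawn here, read from left to right, is a ring closure of a C-imidoyl nitrile ylide to an imidazole. The reactant is an open chain apart from its phenyl ring. N6 stands in a double bond to C5, which bears one hydrogen. C5 is joined by a single bond to C1, which also bears one hydrogen and carries the formal negative charge. C1 is bonded to N8, which carries the formal positive charge and stands in a triple bond to C2. The product is a five-membered ring with no formal charges, and a phenyl ring hangs on it as a substituent. Its ring runs from N6 through C5, C1, N8 and C2 back to N6. The one new bond is C2-N6, which links the two ends of the chain and closes the ring. No bond between two atoms is lost outright. In the drawing of the product, C5-N6 drops to a single bond, C1-C5 rises to a double bond, and C2-N8, triple in the reactant, is double. N6 is now bonded to three carbons: the methyl carbon, C5 and C2. C2 stands between the two ring nitrogens. One set of geometries, optimised at B3LYP-D3(BJ)/def2-SVP, serves both levels; electronic energies in the gas phase are used throughout; reaction energies are differences between the reactant and the product, each at its lowest located minimum. This step's reaction energy is -58.1 kcal/mol at B3LYP-D3(BJ)/def2-SVP and -55.6 kcal/mol at B3LYP-D3(BJ)/def2-TZVP, a shift of +2.5 kcal/mol. For this class (77 counted steps), the median shift is +2.9 kcal/mol and eight of ten fall between +2.5 kcal/mol and +3.7 kcal/mol; this step, one of those counted, lies at the lower end of that span. As to a further step of the class, the class's rule gives that step's reaction energy at B3LYP-D3(BJ)/def2-TZVP as the one at B3LYP-D3(BJ)/def2-SVP plus 2.9 kcal/mol, usually to within 0.8 kcal/mol (how far that span reaches from its median); it is the shift's spread that the margin measures: how near either level comes to the true value is another matter. This step by the rule: -58.1 kcal/mol plus 2.9 kcal/mol comes to -55.2 kcal/mol; the calculation at B3LYP-D3(BJ)/def2-TZVP has -55.6 kcal/mol, a gap of 0.4 kcal/mol, inside the margin; the rule aside, 2.5 kcal/mol separates the value at B3LYP-D3(BJ)/def2-SVP from the value at B3LYP-D3(BJ)/def2-TZVP.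

How often such an estimate holds was counted on some computed cases of the class; for further cases it may hold less often.

This step's reaction energy is better taken from ωB97M-V/def2-TZVP, which on the same geometries gives -66.0 kcal/mol.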